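As drawn, the step reads `C[N+:6](C)([CH2-:3])[CH2:5][C@H:9](C)C#N>>C[N:6](C)[CH3:3].C[C:9](C#N)=[CH2:5]`.

The nitrogen N6 carries two methyl groups, the methylene carbon C3 and the methylene carbon C5, and it bears the formal positive charge. C3 bears the formal negative charge, and its only neighbour besides hydrogen is N6. C5 links N6 to C9. C9 holds a methyl group, a cyano group and the hydrogen H9, and it is a stereocentre. The atoms C3, N6, C5, C9 and H9 make up the chain of reacting centres. The two methyl groups on N6 and the methyl and cyano groups on C9 carry no changing bond.

Setting the two sides against each other, H9-C3 forms, H9-C9 breaks and C5-N6 breaks. C9-C5 rises to a double bond. C3 becomes the third methyl group of the amine `CN(C)C`; C5 becomes the methylene end of the alkene `[CH2:5]=[C:9](C)C#N`, and C9 keeps its methyl and cyano groups. As drawn, from left to right, this step is an alpha',beta elimination of a free ammonium ylide over five centres, the ylide carbon taking the beta hydrogen, giving an alkene and a tertiary amine.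

H9 has to pass from C9 to C3, and N6 has to part from C5. The computed path can be followed through these atoms. Here the level is B3LYP-D3(BJ)/def2-SVP in the gas phase, energies are told in electronic energy and a barrier is measured from the minimum at the reactant end of the path, save where something else is named. By bond order is meant the Wiberg bond order in the IAO basis, by charge the IAO charge. On this path, the atoms to watch are H9, C3 and C9, and with them C5 and N6: at 1% of the stretch of the path in which the bonds change, the electronic energy at B3LYP-D3(BJ)/def2-SVP in the gas phase is 1.8 kcal/mol above the minimum at the reactant end of the path, with H9-C3 at 2.25 Å (bond order 0.07), H9-C9 at 1.12 Å (0.83), C5-N6 at 1.62 Å (0.82).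

Where on the path does the transition state lie? 17% of the stretch of the path in which the bonds change lies before the transition state. At the transition state the three forming and breaking bonds stand, on average, at 16% of their change in bond order; under 40% counts as early and over 60% as late, so it is early; the per cent of the stretch measures something else, the place on the way.

How high does the energy stand at that point? The climb comes out as a 3.3 kcal/mol barrier at B3LYP-D3(BJ)/def2-SVP in the gas phase, in electronic energy, above the minimum at the reactant end of the path. Beside it stands a 10.1 kcal/mol barrier at ωB97M-V/def2-TZVP//B3LYP-D3(BJ)/def2-SVP in the gas phase, in electronic energy, above the minimum at the reactant end of the path.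

Do the three bonds change together or one after the other? Along the path C5-N6 changes before H9-C3, and along the path C5-N6 changes before H9-C9. The path runs in one stage.

And the two bonds at H9? Along the path H9-C9 and H9-C3 change together.

How far along the path does each bond reach the midpoint of its change? C5-N6 reaches half of its change at 32% of the stretch of the path in which the bonds change, H9-C3 reaches half of its change at 50% of that stretch and H9-C9 reaches half of its change at 50% of that stretch.

Which bond stands furthest along at the transition state? C5-N6 is further along than H9-C9 at the transition state, and at the transition state, H9-C3 is less advanced than C5-N6.

Now the atoms to look at are again H9, C3 and C9, with C5 and N6 beside them: at 74% of the stretch of the path in which the bonds change, the electronic energy at B3LYP-D3(BJ)/def2-SVP in the gas phase is 32.0 kcal/mol below the minimum at the reactant end of the path, with H9-C3 at 1.11 Å (bond order 0.91), H9-C9 at 2.13 Å (0.04), C5-N6 at 2.16 Å (0.23). From the point at 74% of that stretch the energy has 17.5 kcal/mol yet to fall to the minimum at the product end of the path. For the whole step, the calculation gives a reaction energy of -49.5 kcal/mol at B3LYP-D3(BJ)/def2-SVP in the gas phase, in electronic energy, between the minima at the two ends of the path.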